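Look at the two molecules before anything else. The first partner, `CC[CH:2]=[N+:8]=[N-:4]`, has an ethyl group on C2, and C2 is joined through N8 to the terminal nitrogen N4. The second, `C/[CH:7]=[CH:3]/C=O`, has a methyl group on C7 and the aldehyde group on C3. What has to happen to reach `CC[C@@H:2]1[N:8]=[N:4][C@@H:7](C)[C@@H:3]1C=O`? C2-C3 forms and N4-C7 forms, and the product as drawn holds a ring of five atoms.

How high would you put the climb from the drawings alone? A forecaster who saw only the structures reasoned that C2 is the nucleophilic end of its molecule. It reasoned that C7 should be the most electrophilic carbon of the enal. To the forecaster the pairing of C2 with C3 was the less natural one, so it expected weaker bonding at the saddle point and a raised barrier. The methyl and ethyl groups were expected to add some cost. For the reaction energy, the forecaster reasoned that trading two pi bonds for two sigma bonds should release much energy, and it expected the lost conjugation of the enal to trim that somewhat.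

Now you need a convention for the energies: the level is ωB97M-V/def2-TZVP//B3LYP-D3(BJ)/def2-SVP in the gas phase and the energies are given in electronic energy, unless something else is named; a barrier is counted from the separated molecules. For this saddle point, whose reacting atoms form a ring of five atoms, the calculation finds a barrier of 11.2 kcal/mol in electronic energy above the separated molecules at ωB97M-V/def2-TZVP//B3LYP-D3(BJ)/def2-SVP in the gas phase. On the height of the climb, the blind forecast of 19.0 kcal/mol for the barrier in electronic energy above the separated molecules at ωB97M-V/def2-TZVP//B3LYP-D3(BJ)/def2-SVP in the gas phase lies 7.8 kcal/mol over the calculated value. Across the whole step you get a -36.3 kcal/mol reaction energy in electronic energy between the separate, relaxed molecules of the two sides at ωB97M-V/def2-TZVP//B3LYP-D3(BJ)/def2-SVP in the gas phase. The blind forecast of -40.0 kcal/mol for the reaction energy in electronic energy between the separate, relaxed molecules of the two sides at ωB97M-V/def2-TZVP//B3LYP-D3(BJ)/def2-SVP in the gas phase lies 3.7 kcal/mol under the calculated value.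

Is that barrier the only number you can quote? Keep the geometries and change the level: the barrier in electronic energy above the separated molecules in the gas phase, always with the saddle point and the minima on both sides as optimised at B3LYP-D3(BJ)/def2-SVP, comes to 7.5 kcal/mol at B3LYP-D3(BJ)/def2-SVP, 6.3 kcal/mol at B3LYP-D3(BJ)/6-31G(d), 8.7 kcal/mol at PBE0-D3(BJ)/def2-TZVP, 13.6 kcal/mol at ωB97X-D/def2-TZVP and 11.2 kcal/mol at ωB97M-V/def2-TZVP. Take the shifts one at a time. With the other small basis, set against B3LYP-D3(BJ)/def2-SVP, B3LYP-D3(BJ)/6-31G(d)//B3LYP-D3(BJ)/def2-SVP lowers the barrier, counted from the separated molecules, by 1.3 kcal/mol, both in electronic energy in the gas phase. Next, set against B3LYP-D3(BJ)/def2-SVP, PBE0-D3(BJ)/def2-TZVP//B3LYP-D3(BJ)/def2-SVP raises the barrier, counted from the separated molecules, by 1.1 kcal/mol, both in electronic energy in the gas phase. And finally, set against B3LYP-D3(BJ)/def2-SVP, ωB97X-D/def2-TZVP//B3LYP-D3(BJ)/def2-SVP raises the barrier, counted from the separated molecules, by 6.0 kcal/mol, both in electronic energy in the gas phase.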